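Take the bonds that have to be made and broken, and read them off the reaction as drawn: `C[C:8](CC#N)=[CH2:9].Fc1c(F)c(F)c([C:7](=[O:10])[O:6][OH:3])c(F)c1F>>C[C@@:8]1(CC#N)[CH2:9][O:3]1.Fc1c(F)c(F)c([C:7]([OH:10])=[O:6])c(F)c1F`. As drawn, from left to right, this step is an epoxidation of an alkene by a peracid (the Prilezhaev reaction).

What stands on the left? The first molecule is a small alkene whose double bond joins C8 and C9. C9 is a methylene end that bears two hydrogens and nothing else. C8 bears a methyl group and a cyanomethyl group, which is a methylene carrying the cyano group, and it has no hydrogen of its own. The second molecule is the peracid. Its benzene ring carries five fluorine atoms and, on the sixth carbon, C7. C7 has a double bond to O10 and a single bond to O6. O6 is bonded to O3, and O3 bears H3 at the end of the chain.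

Which bonds change? O3 is the atom to watch. C9-O3 forms and C8-O3 forms, so O3 becomes bonded to both alkene carbons. O3-O6 breaks and O3-H3 breaks, and O3 keeps neither of its old partners. H3 has a new bond of its own: H3-O10 forms. Three further bonds change order. C9-C8 drops to a single bond. C7-O10 drops to a single bond. O6-C7 rises to a double bond.

What is new in the products? The alkene has become a three-membered ring of C8, C9 and O3. C8 now bears the ring oxygen, the ring methylene, the methyl group and the cyanomethyl group, and it is drawn with one configuration. The peracid has become pentafluorobenzoic acid.

B3LYP-D3(BJ)/def2-SVP for energies, geometries and harmonic frequencies alike, ideal gases at 298.15 K and 1 atm each; in this class two molecules meet at the saddle point, and barriers count from the separated molecules. The Gibbs free energy of activation is the electronic barrier plus the changes in zero-point energy and thermal enthalpy, plus the entropy term, which is minus the temperature times the change in entropy. This reaction's barrier: 9.7 kcal/mol in electronic energy, 20.4 kcal/mol in free energy; the correction is +10.7 kcal/mol. The entropy term alone comes to +10.8 kcal/mol: at the saddle point two molecules move as one unit, and free motion has turned into vibration. In the 177 reactions counted for this class the median correction is +10.8 kcal/mol, four in five from +10.2 kcal/mol to +11.8 kcal/mol; here it lies inside that range. For a further reaction of the class: its electronic barrier plus 10.8 kcal/mol, margin 1.0 kcal/mol: enough in at least four of five counted reactions. Here: 20.5 kcal/mol by the sum, 20.4 kcal/mol by the calculation: 0.1 kcal/mol apart, inside the margin.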